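Bonds to track in `C[C@@]1(C=O)C[C@H:6]2[N:3]=[N:7][C@:1]1(C)[N:2]=[N:4]2>>C[C@@]1(C=O)C[CH:6]=[N:3][N:7]=[C:1]1C.[N:4]#[N:2]`: C1-N2 breaks, N4-C6 breaks, C1-N7 rises to a double bond, C6-N3 rises to a double bond, N2-N4 rises to a triple bond, and N3-N7 drops to a single bond. No bond forms between atoms that start unbonded.

The step drawn here, read from left to right, is a retro-Diels-Alder loss of dinitrogen from the bicyclic adduct of an azine and an alkene.

Reading the left side: C1 and C6 are the bridgeheads, joined by three two-atom bridges, namely N2 and N4, N7 and N3, and a pair of carbons. C1 carries a methyl group, its carbon neighbour in that last bridge carries a methyl and a formyl group, and C6 carries a hydrogen. N2 and N4 leave as dinitrogen. The six-membered ring of the product is C1, N7, N3, C6 and the two bridge carbons.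

How high is the barrier to this loss, and how far does the number differ from level to level? What about the reaction energy across those levels? The saddle point and the minima on both sides were optimised at B3LYP-D3(BJ)/def2-SVP in gas phase, and every other level here is a single point on those geometries.

Energies are given in electronic energy at B3LYP-D3(BJ)/def2-SVP in the gas phase, unless something else is named, and a barrier is counted from the reactant at its lowest located minimum. For the geometry's own level, the calculation has a barrier of 10.0 kcal/mol in electronic energy above the reactant at its lowest located minimum at B3LYP-D3(BJ)/def2-SVP in the gas phase. The step as a whole comes to a -32.8 kcal/mol reaction energy in electronic energy between the separate, relaxed molecules of the two sides at B3LYP-D3(BJ)/def2-SVP in the gas phase.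

Now the single points, starting with B3LYP/def2-SVP. Here the climb comes out as a barrier of 9.6 kcal/mol in electronic energy above the reactant at its lowest located minimum at B3LYP/def2-SVP//B3LYP-D3(BJ)/def2-SVP in the gas phase. The whole step carries a -38.5 kcal/mol reaction energy in electronic energy between the separate, relaxed molecules of the two sides at B3LYP/def2-SVP//B3LYP-D3(BJ)/def2-SVP in the gas phase. Set against B3LYP-D3(BJ)/def2-SVP, B3LYP/def2-SVP//B3LYP-D3(BJ)/def2-SVP moves the barrier, counted from the reactant at its lowest located minimum, by 0.4 kcal/mol, which counts as about the same, both in electronic energy in the gas phase.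

Next name on my list: PBE0-D3(BJ)/def2-SVP. This one has a barrier of 13.4 kcal/mol in electronic energy above the reactant at its lowest located minimum at PBE0-D3(BJ)/def2-SVP//B3LYP-D3(BJ)/def2-SVP in the gas phase. Over the whole step there is a -24.8 kcal/mol reaction energy in electronic energy between the separate, relaxed molecules of the two sides at PBE0-D3(BJ)/def2-SVP//B3LYP-D3(BJ)/def2-SVP in the gas phase. Set against B3LYP-D3(BJ)/def2-SVP, PBE0-D3(BJ)/def2-SVP//B3LYP-D3(BJ)/def2-SVP raises the barrier, counted from the reactant at its lowest located minimum, by 3.4 kcal/mol, both in electronic energy in the gas phase.

Then ωB97X-D/def2-SVP. The climb here is a barrier of 14.4 kcal/mol in electronic energy above the reactant at its lowest located minimum at ωB97X-D/def2-SVP//B3LYP-D3(BJ)/def2-SVP in the gas phase. For the whole step, note a -31.7 kcal/mol reaction energy in electronic energy between the separate, relaxed molecules of the two sides at ωB97X-D/def2-SVP//B3LYP-D3(BJ)/def2-SVP in the gas phase. Set against B3LYP-D3(BJ)/def2-SVP, ωB97X-D/def2-SVP//B3LYP-D3(BJ)/def2-SVP raises the barrier, counted from the reactant at its lowest located minimum, by 4.4 kcal/mol, both in electronic energy in the gas phase.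

The one change of basis set in the series comes at the end. The climb comes out as a barrier of 13.3 kcal/mol in electronic energy above the reactant at its lowest located minimum at ωB97X-D/def2-TZVP//B3LYP-D3(BJ)/def2-SVP in the gas phase. The whole step comes to a -36.6 kcal/mol reaction energy in electronic energy between the separate, relaxed molecules of the two sides at ωB97X-D/def2-TZVP//B3LYP-D3(BJ)/def2-SVP in the gas phase. Set against B3LYP-D3(BJ)/def2-SVP, ωB97X-D/def2-TZVP//B3LYP-D3(BJ)/def2-SVP raises the barrier, counted from the reactant at its lowest located minimum, by 3.3 kcal/mol, both in electronic energy in the gas phase.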